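Let us begin with what the forecaster could see, and what it could not. It had the structures, the bonds that change, the level, the medium and the question. It had no energy, no distance and no bond order from the calculation. You now stand where it stood, with this reaction in front of you: `C[CH:7](C)[S:5][S@@:3](Cc1ccccc1)=[O:4]>>C[C:7](C)=[S:5].c1ccc(C[S:3][OH:4])cc1`. As drawn, from left to right, this step is a syn elimination of a thiosulfinate over five centres, giving a thiocarbonyl compound and a sulfenic acid.

What can you read off the drawing? C7 carries two methyl groups, the hydrogen H7 and the sulfur S5. S5 is joined to S3, and S3 carries the oxygen O4 and the benzyl group. The H7-O4 bond forms, and the H7-C7 and S5-S3 bonds break. The C7-S5 bond rises to a double bond, and the S3-O4 bond drops to a single bond. H7, C7, S5, S3 and O4 are the reacting atoms, and they form a ring of five atoms at the transition state.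

How high should the climb be? The forecaster reasoned that the sulfur-sulfur bond was long and weak, and that stretching it would cost little. It thought that the tertiary carbon C7 would carry a somewhat weakened hydrogen. Two methyl groups should stabilise the developing thiocarbonyl, and O4 should be a reasonable base. The forecaster assumed that the thioketone would be a product of limited stability, and that the reaction would stay short of strongly exothermic. The forecaster inferred a figure for the barrier from these points.

And the lengths? The forecaster pictured the hydrogen transfer as midway at the transition state. It expected a clearly stretched H7-C7 bond. The S5-S3 bond should be on the way to breaking and still interacting. Both distances should lie between their reactant and product values. The forecaster concluded that the transition state would be central.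

Now open the calculation and take the energy first. Energies are given in electronic energy at ωB97M-V/def2-TZVP//B3LYP-D3(BJ)/def2-SVP in the gas phase and a barrier is counted from the minimum at the reactant end of the path, unless something else is named. So how high is the climb? The calculation gives a barrier of 29.9 kcal/mol above the minimum at the reactant end of the path, in electronic energy at ωB97M-V/def2-TZVP//B3LYP-D3(BJ)/def2-SVP in the gas phase. The blind forecast of 24.0 kcal/mol for the barrier in electronic energy above the minimum at the reactant end of the path at ωB97M-V/def2-TZVP//B3LYP-D3(BJ)/def2-SVP in the gas phase lies 5.9 kcal/mol under the calculated value. For the step as a whole there is a reaction energy that comes to 12.9 kcal/mol between the minima at the two ends of the path, in electronic energy at ωB97M-V/def2-TZVP//B3LYP-D3(BJ)/def2-SVP in the gas phase.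

Next, the geometry. Take the carbon-hydrogen bond, the one that loses its hydrogen. The optimised structure opens with an H7-C7 distance of 1.10 Å at the reactant end of the path and arrives at an H7-C7 distance of 1.37 Å at the transition state. The forecast of 1.35 Å for H7-C7 is 0.02 Å shorter than the calculated value and counts as a hit. On the receiving side you find an H7-O4 distance of 1.23 Å, and the path closes with an H7-O4 distance of 0.98 Å at the product end of the path.

What about the sulfur-sulfur bond? The path begins with an S5-S3 distance of 2.21 Å at the reactant end of the path and comes to an S5-S3 distance of 2.61 Å at the transition state. The forecast of 2.60 Å for S5-S3 is 0.01 Å shorter than the calculated value and counts as a hit.

Lengths alone give you only part of the story, so bring in the electrons. Here is a definition you need: by bond order is meant the Wiberg bond order in the IAO basis, by charge the IAO charge, at B3LYP-D3(BJ)/def2-SVP. The calculation has H7-O4 with a bond order of 0.45 at the transition state, H7-C7 with a bond order of 0.42 and S5-S3 with a bond order of 0.39. The bond order of H7-C7 at the transition state, 0.42, and that of S5-S3, 0.39, are about the same. Beside them stand C7-S5 with a bond order of 1.34 at the transition state and S3-O4 with a bond order of 1.10.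

Where does the charge go? Put each atom's two values side by side. The sulfur bearing the oxygen has S3 with a charge of 0.94 e at the reactant end of the path and S3 with a charge of 0.65 e at the transition state. The oxygen has O4 with a charge of -0.81 e at the reactant end of the path and O4 with a charge of -0.64 e at the transition state. The atom in transit has H7 with a charge of 0.15 e at the reactant end of the path and H7 with a charge of 0.24 e at the transition state.

What is actually moving at the top of the climb? The transition state has a single imaginary frequency of 1350i cm-1. H7-C7 makes up 52% of the stretching of the three forming and breaking bonds in the imaginary mode, and H7-O4 makes up 48% of the stretching of the three forming and breaking bonds in the imaginary mode. S5-S3 makes up 0% of the stretching of the three forming and breaking bonds in the imaginary mode. Along the path H7-C7 and H7-O4 change together, and H7-C7 and H7-O4 are about equally far along at the transition state. As for the overall course, the path runs in one stage.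

One question remains: how far has each bond come? H7-O4 stands at 54% of its change in bond order at the transition state. H7-C7 stands at 56% of its change in bond order. S5-S3 stands at 51% of its change in bond order. The three forming and breaking bonds have made 54% of their change in bond order on average. The blind forecast that the transition state would be central holds: this is a central transition state.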